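Look at the two partners as drawn, `C/[N+:8]([CH2-:6])=[CH:9]\C` and `C[C:3](C)=[CH:4]OC(F)(F)F`. What sits on the atoms that will react? In the first partner N8 carries a methyl group and stands between two carbons: C6 is a methylene end with two hydrogens, and C9 carries one hydrogen and a methyl group. In the second partner the double bond joins C3 and C4. C3 carries two methyl groups, and C4 carries one hydrogen and, through an oxygen, the trifluoromethoxy group.

Where is the fork? Each end of the first partner can meet either end of the double bond, and you get two new bonds either way. Written out, one way is `C/[N+:8]([CH2-:6])=[CH:9]\C.C[C:3](C)=[CH:4]OC(F)(F)F>>C[N:8]1[CH2:6][C:3](C)(C)[C@H:4](OC(F)(F)F)[C@H:9]1C`. There C9-C4 and C6-C3 form, on paths 3 and 4. The other way is `C/[N+:8]([CH2-:6])=[CH:9]\C.C[C:3](C)=[CH:4]OC(F)(F)F>>C[N:8]1[CH2:6][C@@H:4](OC(F)(F)F)[C:3](C)(C)[C@@H:9]1C`. There C9-C3 and C6-C4 form, on paths 1 and 2. Each way then goes by two names, with the trifluoromethoxy group as the reference group: paths 4 and 2 are exo, paths 3 and 1 are endo. In all four the reacting atoms form a ring of five atoms at the transition state.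

What would you read from these structures alone? The forecaster reasoned that the three fluorines would pull density away from the oxygen. It reasoned that the alkene would then be only mildly polarized. The forecaster argued that the substituents would therefore decide between the two ways. The forecaster judged that paths 3 and 4 should build the quaternary C3 most easily, with the methylene end C6. Paths 1 and 2 should put the methyl-bearing C9 onto C3, and that pair of adjacent centres should raise their barriers. Within each pair the forecaster expected exo below endo, since the endo approach would cost repulsion between the trifluoromethoxy group and the dipole. The forecaster expected that path 4 would have the lowest barrier, then path 3, then path 2, and path 1 the highest.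

What follows is electronic energy at ωB97M-V/def2-TZVP on geometries from B3LYP-D3(BJ)/def2-SVP in the gas phase, with each barrier counted from the separated molecules, wherever nothing else is named. On the sequence of the four paths, the blind forecast that the barriers would rise in the order path 4, path 3, path 2 and path 1 stays open: the calculation does not settle it: in rising order of the barrier in electronic energy above the separated molecules at ωB97M-V/def2-TZVP//B3LYP-D3(BJ)/def2-SVP in the gas phase: path 3, -2.1 kcal/mol, and path 4, -1.4 kcal/mol, and path 1, -1.3 kcal/mol, and path 2, -1.3 kcal/mol, about the same.

Now follow the bonds to the saddle points. Take paths 3 and 4, where C9-C4 and C6-C3 are the new bonds. In the calculation, C9-C4 at the transition state of path 3, 2.49 Å, and C6-C3, 2.49 Å, are about the same. Beside that you find lengths of 2.50 Å for C9-C4 and 2.53 Å for C6-C3 at the transition state of path 4. And the other way, with C9-C3 and C6-C4? The optimised structures give this pair: C6-C4 at the transition state of path 2, 2.47 Å, is shorter than C9-C3, 2.53 Å, and C9-C3 at the transition state of path 1, 2.59 Å, is longer than C6-C4, 2.42 Å.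

How far have these bonds come? Bond orders are Wiberg bond orders in the IAO basis, at B3LYP-D3(BJ)/def2-SVP. C9-C4 has made 21% of its change in bond order at the transition state of path 3, and C6-C3 has made 22% of its change in bond order. On path 4, C9-C4 has made 19% of its change in bond order at the transition state of path 4, and C6-C3 has made 20% of its change in bond order. On path 2, C9-C3 has made 21% of its change in bond order at the transition state of path 2, and C6-C4 has made 22% of its change in bond order. On path 1, C9-C3 has made 21% of its change in bond order at the transition state of path 1, and C6-C4 has made 23% of its change in bond order. Now compare the two new bonds within each path. At the transition state of path 3, C6-C3 and C9-C4 are about equally far along, and C6-C3 and C9-C4 are about equally far along at the transition state of path 4. On the other way, at the transition state of path 1, C6-C4 and C9-C3 are about equally far along, and at the transition state of path 2, C6-C4 and C9-C3 are about equally far along. Where does that place the saddle points along the path? The transition state is early in all four paths.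

Now put paths 3 and 4 side by side. The barrier in electronic energy above the separated molecules at ωB97M-V/def2-TZVP//B3LYP-D3(BJ)/def2-SVP in the gas phase of path 4 and that of path 3 lie 0.7 kcal/mol apart, which counts as about the same. Path 3 and path 4 lie too close to name a winner. For the whole series you have a range of 0.8 kcal/mol between the lowest and the highest value of the barrier in electronic energy above the separated molecules at ωB97M-V/def2-TZVP//B3LYP-D3(BJ)/def2-SVP in the gas phase in the series.

What about the products? In rising order of the reaction energy in electronic energy between the separate, relaxed molecules of the two sides at ωB97M-V/def2-TZVP//B3LYP-D3(BJ)/def2-SVP in the gas phase: path 4, -78.2 kcal/mol, and path 2, -77.5 kcal/mol, and path 3, -77.5 kcal/mol, and path 1, -77.2 kcal/mol, about the same.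

And what do the four barriers look like from the geometry calculation alone? You start with a -5.3 kcal/mol barrier in electronic energy above the separated molecules at B3LYP-D3(BJ)/def2-SVP in the gas phase on path 3. Beside it stands a -4.2 kcal/mol barrier in electronic energy above the separated molecules at B3LYP-D3(BJ)/def2-SVP in the gas phase on path 4. Then comes a -4.3 kcal/mol barrier in electronic energy above the separated molecules at B3LYP-D3(BJ)/def2-SVP in the gas phase on path 1. Finally you have a -4.0 kcal/mol barrier in electronic energy above the separated molecules at B3LYP-D3(BJ)/def2-SVP in the gas phase on path 2.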